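`CC(=O)OCc1ccc(-[c:8]2[n:6][s:9][c:2](=O)[o:1]2)o1`

The reacting atoms all belong to one five-membered ring, built from O1, C2, S9, N6 and C8. C2 carries a carbonyl oxygen outside the ring and is bonded to both O1 and S9, so it is the carbonyl carbon of a unit that links oxygen to sulfur. N6 is joined to S9 on one side and to C8 on the other. C8 stands between N6 and O1 and bears a furan ring, attached through a carbon next to the furan oxygen. The other carbon next to that oxygen holds a methylene group capped by an acetate ester. The furan ring and the ester are drawn alike on both sides of the arrow.

The step as drawn is `CC(=O)OCc1ccc(-[c:8]2[n:6][s:9][c:2](=O)[o:1]2)o1>>CC(=O)OCc1ccc([C:8]#[N+:6][S-:9])o1.O=[C:2]=[O:1]`. The step drawn here, read from left to right, is a loss of carbon dioxide from a 1,3,4-oxathiazol-2-one to a nitrile sulfide.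

Two bonds of the five-membered ring break, C8-O1 and S9-C2. C2 leaves with O1 and its carbonyl oxygen as carbon dioxide, in which C2-O1 is a double bond. C8, N6 and S9 stay on the furan ring as a chain of three atoms, with C8-N6 drawn as a triple bond, a formal positive charge on N6 and a formal negative charge on S9.

Two conventions apply along the path. Barriers are counted from the minimum at the reactant end of the path; unless something else is named they are given in electronic energy, in the gas phase, at B3LYP-D3(BJ)/def2-SVP. The charges are IAO charges and the bond orders are of Wiberg's kind, in the IAO basis.

The two bonds to look at are C8-O1 and S9-C2. 23% into the stretch of the path in which the bonds change, the electronic energy at B3LYP-D3(BJ)/def2-SVP in the gas phase stands at 23.3 kcal/mol above the minimum at the reactant end of the path; C8-O1 is 1.71 Å long (bond order 0.70), S9-C2 is 2.00 Å long (0.80).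

Where on the path does the transition state lie? The transition state comes at 50% of the stretch of the path in which the bonds change.

How high does it stand? The climb to it comes out as a barrier of 35.1 kcal/mol in electronic energy above the minimum at the reactant end of the path at B3LYP-D3(BJ)/def2-SVP in the gas phase. Beside that figure stands a barrier of 43.4 kcal/mol in electronic energy above the minimum at the reactant end of the path at ωB97M-V/def2-TZVP//B3LYP-D3(BJ)/def2-SVP in the gas phase.

How far have C8-O1 and S9-C2 changed in bond order at the transition state? The two breaking bonds have made 62% of their change in bond order at the transition state, on average: by that measure (under 40% early, over 60% late) it is late; where it lies on the way, in per cent of the stretch, is another measure. Along the path the bonds change in one stage.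

Attention now returns to C8-O1 and S9-C2. 77% into the stretch of the path in which the bonds change, the electronic energy at B3LYP-D3(BJ)/def2-SVP in the gas phase stands at 28.1 kcal/mol above the minimum at the reactant end of the path; C8-O1 is 2.29 Å long (bond order 0.07), S9-C2 is 2.48 Å long (0.23). At 77% of that stretch the path is not yet at its end: the energy there lies 20.5 kcal/mol above the minimum at the product end of the path. The step carries a reaction energy in electronic energy between the minima at the two ends of the path at B3LYP-D3(BJ)/def2-SVP in the gas phase that comes to 7.6 kcal/mol. B3LYP-D3(BJ)/def2-SVP puts this step's reaction energy too low: on the same geometries ωB97M-V/def2-TZVP gives +17.7 kcal/mol.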